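`C1CCC([C@@H:4]([CH:6]=[CH2:7])[S:2][C:9]#[N:1])C1>>C1CCC(/[CH:4]=[CH:6]/[CH2:7][N:1]=[C:9]=[S:2])C1`

`N#CC[C@H:4]([CH:6]=[CH2:7])[S:2][C:9]#[N:1]>>N#CC/[CH:4]=[CH:6]/[CH2:7][N:1]=[C:9]=[S:2]`

One class holds both reactions shown: taken from left to right as drawn, either one is a [3,3]-sigmatropic rearrangement of an allylic cyanate or thiocyanate to an isocyanate or isothiocyanate.

The single change between the two structures is the group on C4: the cyclopentyl member carries a saturated ring of five carbon atoms there, and the cyanomethyl member carries a methylene carbon bearing its own cyano group, separate from C9 and N1. The left-hand side of each reaction is an allylic thiocyanate, in which C4 bears S2 and the vinyl unit of C6 and C7, and S2 is bonded to C9, the carbon of a cyano group ending in N1. The right-hand side is an allylic isothiocyanate, in which N1 is bonded to C7 and C9 joins N1 and S2 through two double bonds. In both members, N1-C7 is the new bond and S2-C4 is lost. C9-S2 is single on the left-hand side and double on the right-hand side, and N1-C9 is triple on the left-hand side and double on the right-hand side. C4-C6 is single on the left-hand side and a trans double bond on the right-hand side, and C6-C7 is double on the left-hand side and single on the right-hand side. The varied group sits on C4 on both sides, directly on an atom whose bonds change.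

Right-hand side less left-hand side, taken between the reactant and the product, each at its lowest located minimum: that is either member's reaction energy; what is compared throughout is the electronic reaction energy in the gas phase; reaction energies are ranked with their signs, the more negative being the lower, and not ranked at 1.0 kcal/mol or less apart; the same structures, those optimised at B3LYP-D3(BJ)/def2-SVP, are used at both levels.

The cyclopentyl member's reaction energy at B3LYP-D3(BJ)/def2-SVP amounts to -12.3 kcal/mol, the cyanomethyl member's to -13.4 kcal/mol: the cyanomethyl member is lower in reaction energy by 1.1 kcal/mol.

At B3LYP-D3(BJ)/def2-TZVP, -8.1 kcal/mol is computed as the reaction energy of the cyclopentyl member, -9.1 kcal/mol as that of the cyanomethyl member, 1.0 kcal/mol from each other: no lower member is named.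

Run the cyanomethyl member's reaction forwards and the cyclopentyl member's backwards, on paper: the energy of that exchange is the cyanomethyl member's reaction energy less the cyclopentyl member's.

Putting B3LYP-D3(BJ)/def2-TZVP in place of B3LYP-D3(BJ)/def2-SVP shifts the cyclopentyl member's reaction energy by +4.2 kcal/mol and the cyanomethyl member's by +4.3 kcal/mol; the difference was -1.1 kcal/mol and becomes -1.0 kcal/mol: a change of 0.1 kcal/mol.

In this class, where 206 pairs of 148 reactions are counted, this change of level shifts a reaction energy by 2.3 kcal/mol and the difference within a pair by 0.4 kcal/mol, median sizes; in eight pairs out of ten the difference changes by at most 0.8 kcal/mol; a lower member can be named at B3LYP-D3(BJ)/def2-SVP in 152 pairs: at B3LYP-D3(BJ)/def2-TZVP the same member is lower in 145, the other in none, and the call is too close in 7; that count includes this pair.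

If the pair is a new one of this class, no correction is applied: the difference at B3LYP-D3(BJ)/def2-SVP is taken over at B3LYP-D3(BJ)/def2-TZVP, and eight times out of ten that misses by 0.8 kcal/mol or less; of the 152 ranked pairs the ranking survives in 145; for a single reaction energy the median shift is 2.3 kcal/mol, two times the difference's 0.4 kcal/mol or more; the accuracy of either level is not what these counts test.

This pair's own difference changes by 0.1 kcal/mol between the two settings, within the rule's 0.8 kcal/mol; the ranking that can be given at B3LYP-D3(BJ)/def2-SVP, with the cyanomethyl member lower, is too close to call at B3LYP-D3(BJ)/def2-TZVP.

How often such an estimate holds was counted on some computed cases of the class; for further cases it may hold less often.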